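`CC(C)/[CH:2]=[S+:3]/[O-:7].C1CC1[C:5]#[CH:6]>>CC(C)[C@@H:2]1[S:3][O:7][C:5](C2CC2)=[CH:6]1`

`Clc1ccc(/[CH:2]=[S+:3]/[O-:7])cc1.C1CC1[C:5]#[CH:6]>>Clc1ccc([C@H:2]2[S:3][O:7][C:5](C3CC3)=[CH:6]2)cc1`

The two reactions shown share their class: either one, taken from left to right as drawn, is a 1,3-dipolar cycloaddition of a sulfine (a thiocarbonyl oxide) to an alkyne.

One change separates the two structures: the group on C2, isopropyl in the isopropyl member and 4-chlorophenyl in the 4-chlorophenyl member. Left-hand side, both members: two molecules. One is the sulfine, with C2 doubly bonded to S3 and O7 attached to S3, drawn with a positive charge on S3 and a negative charge on O7; C2 carries one hydrogen and the varied group. The other is the alkyne, the same molecule in both members: C6 triply bonded to C5, a hydrogen on C6, a cyclopropyl ring on C5.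

Right-hand side, both members: one neutral molecule, a five-membered ring running C2, S3, O7, C5, C6 and back to C2. Two bonds form, C2-C6 and O7-C5, and they close that ring. C2-S3 drops to a single bond. C6-C5 is triple on the left and double on the right. The charges on S3 and O7 are gone. No bond breaks outright.

Where the group sits: directly on C2, an atom whose bonds change, on both sides. On the left, C2 is the carbon end of the double bond to S3; on the right, C2 is the ring carbon bonded to S3 and C6. The isopropyl group is attached through its central carbon. The 4-chlorophenyl group is attached through a benzene ring carbon, and its chlorine stands further off, on the ring carbon opposite.

Reactants and products keep the structures optimised at B3LYP-D3(BJ)/def2-SVP, where their harmonic frequencies are computed as well; which member has the lower, that is the more negative, reaction energy is said only for differences above 1.0 kcal/mol; for both members the reaction energy is taken between the separate, relaxed molecules of the two sides, right-hand side less left-hand side; what is compared throughout is the reaction energy at B3LYP-D3(BJ)/def2-SVP in the gas phase; free energy is meant at 298.15 K, with each molecule as an ideal gas at 1 atm; both reactions join two molecules into one; the entropy lost with the free motion of two molecules enters only the free energy, with a plus sign.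

The isopropyl member has a reaction energy of -66.7 kcal/mol in electronic energy, the 4-chlorophenyl member one of -62.4 kcal/mol; the isopropyl member's reaction energy is the lower of the two, by 4.3 kcal/mol.

In free energy, -48.9 kcal/mol is computed as the reaction energy of the isopropyl member, -45.6 kcal/mol as that of the 4-chlorophenyl member, so that the isopropyl member lies 3.3 kcal/mol lower.

Subtracting the isopropyl member's reaction energy from the 4-chlorophenyl member's gives the energy of a formal exchange: the 4-chlorophenyl member's reaction forwards, the isopropyl member's backwards.

The shifts from electronic energy to free energy are +17.8 kcal/mol (the isopropyl member) and +16.8 kcal/mol (the 4-chlorophenyl member): the difference goes from +4.3 kcal/mol to +3.3 kcal/mol, a change of 1.0 kcal/mol.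

Within the class (566 counted pairs from 461 reactions), a pair's difference changes by a median of 0.6 kcal/mol, against 17.2 kcal/mol for a reaction energy alone, both as sizes; in eight pairs out of ten the change is 1.0 kcal/mol or less; ranking is possible in electronic energy for 435 pairs: in free energy the ranking comes out the same in 403, opposite in none, too close to call in 32; this pair is part of that count.

On a further pair from this class, estimate the difference in free energy by the one in electronic energy; eight times out of ten the two lie within 1.0 kcal/mol; in 403 of the 435 ranked pairs the lower member stays the same; for a single reaction energy the median shift is 17.2 kcal/mol, two times the difference's 0.6 kcal/mol or more; the counts compare one setting with the other and give no verdict on the harmonic treatment.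

The rule, applied to this pair, misses by 1.0 kcal/mol, within the 1.0 kcal/mol allowed; the isopropyl member stays the lower member, in electronic energy and in free energy.

How often such an estimate holds was counted on some computed cases of the class; for further cases it may hold less often.

Oxidised sulfur needs a larger basis than def2-SVP. On the same geometries the more reliable ωB97M-V/def2-TZVP gives electronic reaction energies of -54.3 kcal/mol for the isopropyl member and -53.6 kcal/mol for the 4-chlorophenyl member. By those values the two reaction energies are too close to rank. In free energy, by the same corrections as above, they become -36.5 kcal/mol for the isopropyl member and -36.8 kcal/mol for the 4-chlorophenyl member, so there the two reaction energies are too close to rank.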